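`C[Si:6](C)(C)[CH2:7][C:8](C(=O)C(F)(F)F)=[O:9]>>C[Si:6](C)(C)[O:9][C:8](C(=O)C(F)(F)F)=[CH2:7]`

`C[Si:6](C)(C)[CH2:7][C:8](C1CC1)=[O:9]>>C[Si:6](C)(C)[O:9][C:8](C1CC1)=[CH2:7]`

One class holds both reactions shown: taken from left to right as drawn, either one is a 1,3-shift of a silyl group from carbon to oxygen.

The same four atoms react in both the trifluoroacetyl member and the cyclopropyl member: the silicon Si6 of a trimethylsilyl group, the methylene carbon C7, the carbon C8 and the oxygen O9. On the left-hand side of each reaction stands a ketone whose carbonyl carbon is C8, with O9 as its oxygen and the trimethylsilyl group on the neighbouring C7. On the right-hand side stands a silyl enol ether, with the trimethylsilyl group on O9 and C7 as a terminal methylene carbon. In both reactions the right-hand side has the new bond Si6-O9, and Si6-C7 is lost. C7-C8 rises to a double bond, and C8-O9 drops to a single bond. The one group that is changed is the group on C8: a trifluoroacetyl group in the trifluoroacetyl member, and a cyclopropyl ring of three carbon atoms in the cyclopropyl member. On both sides of each reaction this group sits on C8 itself, an atom whose bonds change. Si6 lies further off from it, beyond C7 on the left-hand side and beyond O9 on the right-hand side.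

For both members the reaction energy is taken between the reactant and the product, each at its lowest located minimum, right-hand side less left-hand side; two reaction energies within 1.0 kcal/mol of each other are too close to call; otherwise the more negative one is named as the lower; what is compared throughout is the reaction energy at B3LYP-D3(BJ)/def2-SVP in the gas phase; the same structures, optimised at B3LYP-D3(BJ)/def2-SVP, are used for both kinds of energy, and the harmonic frequencies come from that level; zero-point correction means adding, for each molecule, the energy that its harmonic vibrations keep at absolute zero.

For the reaction energy in electronic energy the calculation returns -13.3 kcal/mol for the trifluoroacetyl member and -5.8 kcal/mol for the cyclopropyl member: a difference of 7.5 kcal/mol, and the trifluoroacetyl member lies lower.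

In the zero-point-corrected energy, -13.3 kcal/mol is computed as the reaction energy of the trifluoroacetyl member, -6.0 kcal/mol as that of the cyclopropyl member; the two differ by 7.3 kcal/mol, with the trifluoroacetyl member the lower.

The cyclopropyl member's reaction energy less the trifluoroacetyl member's equals the energy of an exchange on paper, in which the cyclopropyl member's reaction runs forwards and the trifluoroacetyl member's backwards.

The trifluoroacetyl member's reaction energy shifts by 0.0 kcal/mol between electronic energy and the zero-point-corrected energy; the cyclopropyl member's shifts by -0.2 kcal/mol; the difference was +7.5 kcal/mol and becomes +7.3 kcal/mol: a change of 0.2 kcal/mol.

For 196 pairs from 185 reactions of the class, the median shift of a reaction energy is 0.2 kcal/mol in size, the median change of a difference 0.2 kcal/mol; eight in ten differences change by 0.4 kcal/mol or less; of 145 pairs with a lower member in electronic energy, that member is still the lower in the zero-point-corrected energy in 143, the other one in none, and the call is too close in 2; that count includes this pair.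

If a further pair from the class is to be judged, the difference in electronic energy serves as the estimate in the zero-point-corrected energy, to within 0.4 kcal/mol eight times out of ten; in 143 of the 145 ranked pairs the lower member stays the same; for a single reaction energy the median shift, 0.2 kcal/mol, is not above the 0.2 kcal/mol by which a difference changes; agreement between the two settings is counted; the accuracy of the harmonic treatment is a separate matter.

In this pair the difference changes by 0.2 kcal/mol, within the rule's 0.4 kcal/mol; and the trifluoroacetyl member keeps the lower reaction energy from electronic energy to the zero-point-corrected energy.

How often such an estimate holds was counted on some computed cases of the class; for further cases it may hold less often.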